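`C[C:9](C)=[N+:4](C1CC1)[BH3-:5]>>C[CH:9](C)[N:4](C1CC1)[BH2:5]`

`C[C:9](C)=[N+:4](c1c(F)c(F)c(F)c(F)c1F)[BH3-:5]>>C[CH:9](C)[N:4](c1c(F)c(F)c(F)c(F)c1F)[BH2:5]`

As drawn, from left to right, either reaction is a hydride shift from boron to carbon in the Lewis adduct of a borane and an imine.

One thing separates the two drawn structures: the group on N4. In the cyclopropyl member, N4 carries a three-membered carbon ring, attached through one ring carbon. In the pentafluorophenyl member, N4 carries a six-membered benzene ring, attached through one ring carbon, and each of the other five ring carbons holds a fluorine atom. The rest of the two molecules is identical. In each reactant, N4 is bonded to B5, a boron that holds three hydrogens, and N4 is double-bonded to C9, a carbon that holds two methyl groups. As drawn, N4 has a formal positive charge and B5 a formal negative charge.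

One of the hydrogens on B5 is named H5. In both reactions H5 shifts from B5 to C9: B5-H5 breaks and H5-C9 forms. In the same step, C9-N4 drops to a single bond. The changed group is bonded directly to N4, the atom between B5, which loses a bond to hydrogen, and C9, which gains one. The fluorine atoms stand further off, on the ring. Each product is neutral as drawn: N4 carries its unchanged group, an isopropyl group built around C9, and B5, which keeps two hydrogens.

The geometries come from B3LYP-D3(BJ)/def2-SVP for both levels; which barrier is the lower is said only for gaps over 1.0 kcal/mol; the two barriers have one kind of zero: the reactant at its lowest located minimum; the barriers are told in electronic energy, in the gas phase.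

At M06-2X/def2-TZVP, the cyclopropyl member has a barrier of 24.2 kcal/mol and the pentafluorophenyl member one of 27.0 kcal/mol: the cyclopropyl member has the lower one, by 2.8 kcal/mol.

At ωB97M-V/def2-TZVP one finds a barrier of 23.8 kcal/mol for the cyclopropyl member and of 27.7 kcal/mol for the pentafluorophenyl member: the two lie 3.9 kcal/mol apart, and the cyclopropyl member has the lower barrier.

From M06-2X/def2-TZVP to ωB97M-V/def2-TZVP the cyclopropyl member's barrier moves by -0.4 kcal/mol and the pentafluorophenyl member's by +0.7 kcal/mol; with its sign, as the pentafluorophenyl member's barrier less the cyclopropyl member's, the gap reads +2.8 kcal/mol and then +3.9 kcal/mol: a move of 1.1 kcal/mol.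

For the 115 pairs counted in this class, which 80 reactions make up, the same change of level moves a barrier by 0.5 kcal/mol in the median and a pair's gap by 0.4 kcal/mol, sizes without sign; eight of ten gaps move by 0.8 kcal/mol or less; where the gap is called at M06-2X/def2-TZVP, in 73 pairs, the order holds at ωB97M-V/def2-TZVP in 70, turns in none and is too close to call in 3; this pair is one of those counted.

When a further pair of the class is taken up, take the gap at M06-2X/def2-TZVP as the estimate of the gap at ωB97M-V/def2-TZVP, usually to within 0.8 kcal/mol; the barriers themselves move somewhat further: 0.5 kcal/mol in the median against 0.4 kcal/mol, less than twice as far; how true either level is lies outside these numbers.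

With 1.1 kcal/mol, the move of this pair's gap lies beyond the 0.8 kcal/mol that eight of ten keep; and the order stands: the lower barrier is the cyclopropyl member's at M06-2X/def2-TZVP and at ωB97M-V/def2-TZVP.

How often such an estimate holds was counted on some computed cases of the class; for further cases it may hold less often.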